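How high is the barrier for this step in a manganese-catalysed ketone reduction? Here is the step: `CN1CCC([C@@H]2Cc3ccccc3[C:4]2=[O:8])CC1.[MnH:3]<-1<-2(<-[C-]#[O+])(<-[C-]#[O+])<-[NH:6](CC[P:5]2(C)C)CC[P:1]1(C)C>>CN1CCC([C@@H]2Cc3ccccc3[C@@H:4]2[O-:8])CC1.[Mn+:3]<-1<-2(<-[C-]#[O+])(<-[C-]#[O+])<-[NH:6](CC[P:5]1(C)C)CC[P:1]2(C)C`. The step is the shift of a hydride from a pincer complex of manganese to a carbonyl group, as far as the ion pair. The ketone is an indanone, with C4 double-bonded to O8 and a methylpiperidine group on the ring carbon beside C4. The neural network potential OrbMol v2 provided both geometries and energies. At the start Mn3 carries two carbon monoxide ligands and an amine pincer with two dimethylphosphino arms, and the same metal carries H3, while H6 sits on N6. In the drawing an arrow marks a bond for which the ligand gives both electrons. The two drawn molecules form one complex at the start. By the drawing, C4-H3 forms, and Mn3-H3 breaks. The end of the drawing puts a negative charge on O8 and a positive charge on Mn3. The step ends at an ion pair, in which O8 is held by H6 on N6. The complex was computed as a singlet throughout.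

The forecaster saw the structures, the type of step, the method and a remark on the start, and no number. The forecaster reasoned that the neutral amine and phosphine donors left the metal electron-rich despite its carbon monoxide ligands, which made H3 quite hydridic. It judged that the methyl groups on phosphorus left the ketone free to approach, and that H6 on N6 could hold O8 ever more firmly as negative charge built on oxygen. It rated C4 a moderately good acceptor, but it reasoned that reduction gave up the conjugation with the fused benzene ring and that the piperidine neighbour added some hindrance, while the basic amine of that group played no direct part. It judged the main cost to be charge separation in the gas phase, where a cation and an alkoxide arose from a neutral pair and were held only by electrostatic attraction and the hydrogen bond from N6-H6. It reasoned that the metal was left with an open site, though it expected the contact pair to stay tight, and it therefore expected a moderately uphill step and not a severe one. It placed the barrier somewhat above the product, because the starting minimum probably already had the ketone hydrogen bonded. It expected the uphill step to give a somewhat late saddle point, with the metal-hydride bond stretched and the new carbon-hydrogen bond still well above its final length.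

Now for the calculation. OrbMol v2 approximates ωB97M-V/def2-TZVPD, and a small network taught at this level on like steps corrected the electronic energies. The electronic energies contain no zero-point energy, while a hydrogen moves in this step. Barriers count from the starting minimum, as gas-phase electronic energy. The step passes through a saddle point 9.9 kcal/mol above the start. The barrier counts from one arrangement and conformer of the partners, and a lower one may exist. The end lies 8.3 kcal/mol above the start. The forecast of 13.0 kcal/mol for the barrier came out 3.1 kcal/mol too high. For the end minus the start the guess came to 7.0 kcal/mol, 1.3 kcal/mol too low.

Turn now to the moving hydrogen. At the saddle point C4-H3 stands at 1.57 Å. On C4-H3 at the saddle point the forecaster named 1.60 Å, which is 0.03 Å too long. At the transition state Mn3-H3 comes to 1.73 Å. The guess for Mn3-H3 in the transition state, 1.72 Å, turned out 0.01 Å too short. At the transition state the angle Mn3-H3-C4 comes to 150°. Over on the oxygen, O8···H6 comes to 1.87 Å at the saddle, and N6-H6 is 1.03 Å at the transition state. O8-C4 is 1.25 Å at the saddle. The pincer holds on to the metal throughout. At the transition state Mn3-N6 comes to 2.15 Å. Mn3-P5 measures 2.25 Å in the transition state, and Mn3-P1 measures 2.26 Å at the transition state. At the end H3 still bridges to Mn3, though no bond is drawn.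

A few cautions for your notes. No bond lengths are given for the start and the end, as too few were checked. One barrier of the step, forward or back, lies near the method's error. The other steps of the cycle were not computed.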